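`c1ccc(O[C@@H:1]2[CH2:5][C:7](c3ccccc3)=[N:8]2)cc1`

Same core in both reactions: C1, C5, C7 and N8 make up a four-membered ring, with a double bond between C7 and N8 and a phenyl group on C7. In both, C1-C5 breaks and the ring opens to a chain. C5-C7 rises to a double bond, N8-C1 rises to a double bond, and C7-N8 drops to a single bond. C5 ends up as a methylene end on C7. The phenoxy member runs `c1ccc(O[C@@H:1]2[CH2:5][C:7](c3ccccc3)=[N:8]2)cc1>>c1ccc(O/[CH:1]=[N:8]\[C:7](c2ccccc2)=[CH2:5])cc1`, the cyclopropyl member `c1ccc([C:7]2=[N:8][C@H:1](C3CC3)[CH2:5]2)cc1>>c1ccc([C:7](/[N:8]=[CH:1]\C2CC2)=[CH2:5])cc1`.

The one change is the group on C1: an oxygen carrying a phenyl ring in the phenoxy member, a three-membered carbon ring in the cyclopropyl member. C1 is itself a reacting atom: it loses its bond to C5 and ends with a double bond to N8. The group sits directly on an atom that loses a bond.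

Open points. What does swapping the group do to the height of the barrier? What charge sits on C1 and on C5 at the transition state? Does the step end at the same energy in both?

Energies next: barriers are counted from the reactant at its lowest located minimum; unless something else is named they are given in electronic energy, in the gas phase, at ωB97M-V/def2-TZVP//B3LYP-D3(BJ)/def2-SVP. In the calculation, from the cyclopropyl member to the phenoxy member the barrier in electronic energy above the reactant at its lowest located minimum at ωB97M-V/def2-TZVP//B3LYP-D3(BJ)/def2-SVP in the gas phase goes up by 1.5 kcal/mol, from 40.3 kcal/mol to 41.8 kcal/mol. For a second look at the two barriers, the barrier in electronic energy above the reactant at its lowest located minimum at B3LYP-D3(BJ)/def2-SVP in the gas phase for the cyclopropyl member, 36.6 kcal/mol, is lower than that for the phenoxy member, 38.1 kcal/mol.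

Now the saddle points. For what comes next, the bond orders are of Wiberg's kind, in the IAO basis and the charges are IAO charges, at B3LYP-D3(BJ)/def2-SVP. On the position along the path, the transition state is central in both members.

The group stands on C1. What charge does that atom carry in each member at the transition state? In the computed saddle points, the charge on C1 at the transition state of the cyclopropyl member, 0.08 e, is more negative than that at the transition state of the phenoxy member, 0.24 e. Then C5, at the other end of C1-C5, the bond that breaks. At that atom, the charge on C5 at the transition state of the phenoxy member, -0.41 e, is more negative than that at the transition state of the cyclopropyl member, -0.37 e.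

Where does each step end, once the chain has formed? At the end of the path, the reaction energy in electronic energy between the separate, relaxed molecules of the two sides at ωB97M-V/def2-TZVP//B3LYP-D3(BJ)/def2-SVP in the gas phase for the cyclopropyl member, 0.0 kcal/mol, is higher than that for the phenoxy member, -1.5 kcal/mol.

And the charge on C5 at the transition state: does it go along with the barrier in this pair?

In this pair the lower barrier in electronic energy above the reactant at its lowest located minimum at ωB97M-V/def2-TZVP//B3LYP-D3(BJ)/def2-SVP in the gas phase goes with the less negative charge on C5 at the transition state.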